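`[CH:8]#[N+:3][S-:4].C[C:7](C)=[CH:2]c1ccccc1F`

Two methyl groups sit on C7, a fluorine-bearing phenyl ring on C2, and one hydrogen on C8 in the step `[CH:8]#[N+:3][S-:4].C[C:7](C)=[CH:2]c1ccccc1F>>C[C:7]1(C)[S:4][N:3]=[CH:8][C@H:2]1c1ccccc1F`.

The step drawn here, read from left to right, is a 1,3-dipolar cycloaddition of a nitrile sulfide to an alkene.

What is the first molecule? The nitrile sulfide `[CH:8]#[N+:3][S-:4]` is a chain of three heavy atoms, C8, N3 and S4. C8 carries one hydrogen and a triple bond to N3. N3 carries the formal positive charge. S4, at the other end of the chain, carries the formal negative charge and has no substituent.

What is the second molecule? The alkene `C[C:7](C)=[CH:2]c1ccccc1F` has its double bond between C2 and C7. C7 carries two methyl groups and no hydrogen. C2 carries one hydrogen and the phenyl ring. The fluorine stands on the ortho carbon of that ring, the one next to the ring carbon bonded to C2. The two alkene carbons therefore carry different groups.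

Which end of the chain meets which alkene carbon? As drawn, C8 meets C2, the carbon with the ring, and S4 meets C7, the carbon with the two methyl groups. C8-C2 forms and S4-C7 forms, so two bonds form in this one step.

What becomes of the multiple bonds? C8-N3 drops to a double bond. C2-C7 drops to a single bond.

What is new in the product? The product `C[C:7]1(C)[S:4][N:3]=[CH:8][C@H:2]1c1ccccc1F` holds a new ring of five atoms, with sulfur and nitrogen adjacent, and it carries no formal charges. C7 now bears sulfur beside its two methyl groups. C2, with its hydrogen and its fluorophenyl ring, is drawn as a stereocentre.

Both barriers count from the separated molecules, at B3LYP-D3(BJ)/def2-SVP in the gas phase, with geometries and harmonic frequencies of that level; in this class two molecules meet at the saddle point.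

Added here is the change in zero-point energy, the energy that a molecule's vibrations keep even at absolute zero.

A correction of +1.1 kcal/mol leads from 5.0 kcal/mol in electronic energy to 6.1 kcal/mol with zero-point energy.

491 reactions counted for the class: a median correction of +1.0 kcal/mol, four in five between +0.7 kcal/mol and +1.3 kcal/mol.

Adding 1.0 kcal/mol to the electronic barrier of each of these reactions gave the one with zero-point energy to within 0.3 kcal/mol in at least four cases in five: the margin to keep.

For this reaction the sum is 6.0 kcal/mol, the computed barrier 6.1 kcal/mol: a gap of 0.1 kcal/mol, inside the margin.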